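`C[Si](C)(C)[C:4]1=[CH:1][CH2:3][O:7][S@@:8](=O)[CH2:5]1`

A trimethylsilyl group sits on C4 of the sultine `C[Si](C)(C)[C:4]1=[CH:1][CH2:3][O:7][S@@:8](=O)[CH2:5]1`. C4 is a ring carbon of the carbon-carbon double bond, and its partner in that bond, C1, carries one hydrogen. C4 is also joined to C5, a methylene carbon bonded to S8. C1 is joined to C3, another methylene carbon, and C3 is bonded to O7. O7 is bonded to S8, which carries a further oxygen outside the ring by a double bond and is a stereocentre as drawn. The ring runs through C4, C1, C3, O7, S8 and C5 and has six members.

What does the step make of this ring? One molecule goes to two: `C[Si](C)(C)[C:4]1=[CH:1][CH2:3][O:7][S@@:8](=O)[CH2:5]1>>C[Si](C)(C)[C:4]([CH:1]=[CH2:3])=[CH2:5].O=[S:8]=[O:7]`. As drawn, from left to right, this step is a retro-hetero-Diels-Alder loss of sulfur dioxide from a sultine to a diene.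

Which bonds are lost? Two ring bonds break: C5-S8 breaks and C3-O7 breaks. The ring is cut at two places into two fragments: the four ring carbons with their silyl group, and S8 with its two oxygens. No bond forms between atoms that were apart in the sultine.

What becomes of the bonds that stay? C5-C4 rises to a double bond, C1-C3 rises to a double bond, and C4-C1 drops to a single bond. The chain of C5, C4, C1 and C3 is now the diene `C=CC(=C)[Si](C)(C)C`, a butadiene with its double bonds at the two ends of the chain. On the other fragment, O7-S8 rises to a double bond. With the oxygen that S8 already carried, this gives sulfur dioxide `O=[S:8]=[O:7]`, and the stereocentre at S8 is gone.

What do the four carbons bear in the diene? C3 and C5 are methylene ends, each with two hydrogens. C1 keeps its one hydrogen. C4, an inner carbon of the diene, keeps its bond to the trimethylsilyl group, and that is the one group other than hydrogen on any of the four.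

What shape do the reacting atoms take at the transition state? There they form a ring of six atoms, and the shape is endo.

How far a bond has come means the share that it has made of its change in Wiberg bond order between the path's two ends; energies are electronic, at B3LYP-D3(BJ)/def2-SVP, in the gas phase, counted from the minimum at the reactant end of the path. This step's barrier is 19.5 kcal/mol and its reaction energy +8.3 kcal/mol. At the saddle point C5-S8 measures 2.24 Å (bond order 0.43) and C3-O7 measures 1.99 Å (bond order 0.38). The 63 steps of its class, computed alike, have a median of 56% for how far the two breaking bonds have come at the saddle point, and eight of ten lie between 52% and 57%; here it is 57% on the mean: this step lies at the upper edge of that span, within a point of its end. Halved at the median of their reaction energies, +7.4 kcal/mol, these steps show a median of 54% at the saddle points of the less uphill half and of 56% in the other half: in this class the bonds have come less far at the saddle points of the less uphill steps; this step is of the more uphill half. Three classes, computed alike and ordered by their median reaction energies, each with that median and, behind it, the median of how far the bonds have come at its saddle points: a 1,3-dipolar cycloaddition of an azimine to an alkyne, 298 steps: -50.3 kcal/mol, 30%; a six-electron ring closure of a dienylketene to a cyclohexa-2,4-dienone, 118 steps: -28.6 kcal/mol, 27%; this step's class, 63 steps: +7.4 kcal/mol, 56%. A next step of this step's class has 4 points to allow for around the class's median: eight of ten or more of its steps keep within that; less far the less uphill that next step is.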